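The forecaster saw the drawn structures, the list of bonds that change and the method, and saw no number of the calculation. The reactant is `OCC(O)CO`, with labels `O[CH2:7][CH:1](O)[CH2:9][OH:5]`. It carries three hydroxyl groups, one on each carbon of a three-carbon chain. C1 is the middle carbon, C7 and C9 are the two ends, O5 is the hydroxyl oxygen on C9, H5 is the hydrogen on O5, and H7 is one of the hydrogens on C7. The products are `[CH2:9]=[O:5]`, `[H][H]` and `O/[CH:7]=[CH:1]\O`. Between reactant and products three bonds break, namely C7-H7, C1-C9 and O5-H5, and one bond, H7-H5, forms. In the drawn structures C7-C1 rises to a double bond, and C9-O5 rises to a double bond as well. The reacting atoms H5, O5, C9, C1, C7 and H7 close a ring of six atoms at the transition state.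

On the barrier, the forecaster reasoned that expelling dihydrogen from a closed-shell alcohol skeleton should be very costly, because two hydrogen atoms would have to be brought together with poor orbital overlap. It reasoned that four bonds changing at once would add to the cost. The six-membered arrangement and the oxygen substituents were expected to take something off again, and the forecaster thought that a pure functional with a small basis would give barriers slightly on the low side. On the geometry, the forecaster expected both the hydrogen transfer and the carbon-carbon cleavage to be well advanced at the saddle point. The bond C1-C9 should therefore be strongly stretched beyond a normal single bond. The bond C7-H7 should be clearly lengthened too, with the two hydrogens expected to stand close to each other. The forecaster judged that a step costing energy, with both breaking bonds strongly stretched, should have a late transition state.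

The saddle point and the energies at B97-D3/def2-mSVP are those of the data set of Grambow, Pattanaik and Green: electronic energies in the gas phase, each side as the set optimised it, the molecules of a side together as one complex. The set checked that the motion of the imaginary mode fits the bonds that change and reports no path followed down from the saddle point. Bond orders (Wiberg, IAO basis) and IAO charges are ours, at B3LYP-D3(BJ)/def2-SVP on the set's geometries, as is any energy named at that level.

The geometry comes before the energies. The optimised reactant has C1-C9 at 1.53 Å in the reactant, and the saddle point has C1-C9 at 2.08 Å at the transition state. On this carbon-carbon distance, the forecast of 2.00 Å for C1-C9 is 0.08 Å shorter than the calculated value and counts as a hit. The bond from C7 to its departing hydrogen is next: the calculation finds C7-H7 at 1.10 Å in the reactant and C7-H7 at 1.68 Å at the transition state. The forecast of 1.50 Å for C7-H7 is 0.18 Å shorter than the calculated value. The other two bonds of the ring complete the picture. The hydroxyl bond stands as O5-H5 at 0.98 Å in the reactant and O5-H5 at 1.38 Å at the transition state. The new bond between the two hydrogens appears as H7-H5 at 0.86 Å, beside H7-H5 at 0.75 Å in the products' complex.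

The bond orders say how much of each bond is present at the saddle point. Among the breaking bonds, the bond order of C7-H7 at the transition state, 0.27, is smaller than that of C1-C9, 0.44, and the bond order of C1-C9 at the transition state, 0.44, is larger than that of O5-H5, 0.31. The forming bond shows up as H7-H5 with a bond order of 0.58 at the transition state. The two bonds that gain double-bond character in the drawing are C7-C1 with a bond order of 1.36 and C9-O5 with a bond order of 1.46. Expressed as shares of the whole change, C7-H7 has made 71% of its change in bond order, and O5-H5 has made 64% of its change in bond order. For the remaining two, H7-H5 has made 59% of its change in bond order, and C1-C9 has made 58% of its change in bond order. On average the four forming and breaking bonds stand at 63% of their change in bond order. The spread among these shares is condensed into a synchronicity of 0.95 at the transition state. As to where the saddle point lies between the two sides, the blind forecast that the transition state would be late holds: the saddle point is late.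

The charges on the two hydrogens can be set side by side in two pictures. For H7 the analysis assigns 0.12 e on H7 in the reactant and -0.09 e on H7 at the transition state. For H5 it assigns 0.34 e on H5 in the reactant and 0.15 e on H5 at the transition state.

The energies close the account. Between the two sides the data set has a 32.7 kcal/mol reaction energy. The way back has a 39.2 kcal/mol reverse barrier above the products' complex. In the forward direction the computed result is a barrier of 72.0 kcal/mol above the reactant. Against that figure, the blind forecast of 85.0 kcal/mol for the barrier lies 13.0 kcal/mol over the calculated value. A second calculation, at the more reliable ωB97M-V/def2-TZVP//B3LYP-D3(BJ)/def2-SVP, gives this step a forward barrier of 92.0 kcal/mol and a reaction energy of +44.9 kcal/mol.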